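Student: When somebody quotes "the barrier" of this cycloaddition, which number is meant?

Begin with the drawn structures. In `O=[N+]([O-])/[CH:1]=[CH:5]/[CH:7]=[CH2:9]` a nitro group sits on C1, at one end of the four-carbon chain C1, C5, C7, C9. In `COC(=O)[CH:3]=[CH2:2]` the methyl ester sits on C3, and C2 is a bare methylene end. Two bonds form, C9-C3 and C1-C2, and the product `COC(=O)[C@@H:3]1[CH2:9][CH:7]=[CH:5][C@H:1]([N+](=O)[O-])[CH2:2]1` holds a six-membered ring. C7-C5 rises to a double bond inside that ring, while C1-C5, C7-C9 and C2-C3 drop to single bonds.

The forecaster reasoned that both partners carry electron-withdrawing groups and that the pairing is therefore mismatched. It expected a climb somewhat above that of a plain diene with the same acrylate. The endo approach was thought to offset a part of the mismatch. For the reaction energy the forecaster argued that two pi bonds turn into two sigma bonds, so the step should release much energy. It thought that the lost conjugation between the nitro group and the diene would temper this release.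

Now a convention is needed: unless something else is named, an energy here is an electronic energy at ωB97M-V/def2-TZVP on geometries from B3LYP-D3(BJ)/def2-SVP in the gas phase, and a barrier is counted from the separated molecules. For the endo saddle point, with the ester carbonyl group s-cis to the reacting C2-C3 double bond, the calculation finds a barrier in electronic energy above the separated molecules at ωB97M-V/def2-TZVP//B3LYP-D3(BJ)/def2-SVP in the gas phase that comes to 16.2 kcal/mol. On the height of the climb: the blind forecast of 19.0 kcal/mol for the barrier in electronic energy above the separated molecules at ωB97M-V/def2-TZVP//B3LYP-D3(BJ)/def2-SVP in the gas phase came out 2.8 kcal/mol too high. The blind forecast of -37.0 kcal/mol for the reaction energy in electronic energy between the separate, relaxed molecules of the two sides at ωB97M-V/def2-TZVP//B3LYP-D3(BJ)/def2-SVP in the gas phase came out 9.6 kcal/mol too high.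

The kind of energy comes next. With vibrations in their ground state counted in, there is a barrier in electronic energy with zero-point energy above the separated molecules at ωB97M-V/def2-TZVP//B3LYP-D3(BJ)/def2-SVP in the gas phase that comes to 18.1 kcal/mol. The thermal terms lead to a barrier in enthalpy above the separated molecules at ωB97M-V/def2-TZVP//B3LYP-D3(BJ)/def2-SVP in the gas phase that comes to 17.2 kcal/mol. The same saddle point also has a barrier in free energy (harmonic, 1 atm) above the separated molecules at ωB97M-V/def2-TZVP//B3LYP-D3(BJ)/def2-SVP in the gas phase that comes to 31.5 kcal/mol. Another treatment of the soft vibrations yields a barrier in free energy (low modes after Grimme, 1 atm) above the separated molecules at ωB97M-V/def2-TZVP//B3LYP-D3(BJ)/def2-SVP in the gas phase that comes to 32.2 kcal/mol. The standard state of a free energy for dissolved species is a fixed concentration of one mole per litre in place of a fixed gas pressure. Referred to that state, the computed value is a barrier in free energy (low modes after Grimme, 1 M) above the separated molecules at ωB97M-V/def2-TZVP//B3LYP-D3(BJ)/def2-SVP in the gas phase that comes to 30.3 kcal/mol.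

Finally the level of theory, on unchanged geometries: the barrier in electronic energy above the separated molecules in the gas phase, always with the saddle point and the minima on both sides as optimised at B3LYP-D3(BJ)/def2-SVP, comes to 9.5 kcal/mol at B3LYP-D3(BJ)/def2-SVP, 14.0 kcal/mol at B3LYP-D3(BJ)/def2-TZVP, 13.4 kcal/mol at M06-2X/6-311+G(d,p), 11.1 kcal/mol at PBE0-D3(BJ)/def2-TZVP and 16.2 kcal/mol at ωB97M-V/def2-TZVP.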